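`[BH3-:3][NH3+:8].C[C:6](C)=[N:4]c1ccccc1Cl`

Two methyl groups sit on C6, the imine carbon, and N4, the imine nitrogen, carries a benzene ring with a chlorine on the ring carbon next to the one joined to N4: `[BH3-:3][NH3+:8].C[C:6](C)=[N:4]c1ccccc1Cl>>[BH2:3][NH2:8].C[CH:6](C)[NH:4]c1ccccc1Cl`. As drawn, from left to right, this step is a transfer of two hydrogens from an amine borane to an imine.

In the amine borane `[BH3-:3][NH3+:8]`, B3 and N8 are joined by a single bond. B3 carries three hydrogens, among them H3, and is drawn with a formal negative charge. N8 also carries three hydrogens, among them H8, and is drawn with a formal positive charge. The imine `C[C:6](C)=[N:4]c1ccccc1Cl` is neutral as drawn. C6 and N4 share a double bond, and neither atom bears a hydrogen. Beyond that double bond, C6 has its two methyl groups and N4 has its ring.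

The two hydrogens that travel start on neighbouring atoms, B3 and N8, and end on neighbouring atoms, C6 and N4. H8 leaves N8 for N4: H8-N8 breaks and H8-N4 forms. H3 leaves B3 for C6: B3-H3 breaks and H3-C6 forms. C6-N4 drops to a single bond. The ring, its chlorine and the two methyl groups carry no bond that changes.

The imine ends up as the amine `C[CH:6](C)[NH:4]c1ccccc1Cl`, where N4 bears the former H8, the ring and C6, and C6 bears the former H3, N4 and the two methyl groups. The other product, `[BH2:3][NH2:8]`, has two hydrogens on B3, two on N8 and no formal charges as drawn.

Barriers from the separated molecules, in electronic energy, in the gas phase, on geometries optimised at B3LYP-D3(BJ)/def2-SVP. This step's barrier reads 6.4 kcal/mol at B3LYP-D3(BJ)/def2-SVP and 14.4 kcal/mol at ωB97M-V/def2-TZVP, a move by +8.0 kcal/mol. That move has a median of +7.1 kcal/mol in its class (44 steps computed alike) and runs from +6.5 kcal/mol to +8.5 kcal/mol in eight of ten: this step lies inside that span. Add the class's median to a barrier at B3LYP-D3(BJ)/def2-SVP: in eight of ten or more of these steps the sum lay within 1.4 kcal/mol of the barrier at ωB97M-V/def2-TZVP; on a next step of the class allow for as much. This step's own sum, 13.5 kcal/mol, misses its barrier at ωB97M-V/def2-TZVP by 0.9 kcal/mol: within the allowance.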